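`CS[C:1](=[S:5])[O:7][CH2:4]/[CH:2]=[CH:3]/OC(C)C`

We begin with the ring of six atoms, S5, C1, O7, C4, C2 and C3, and we write the step out in full on the board: `CS[C:1](=[S:5])[O:7][CH2:4]/[CH:2]=[CH:3]/OC(C)C>>CS[C:1]([S:5][C@H:3](OC(C)C)[CH:2]=[CH2:4])=[O:7]`. As drawn, from left to right, this step is a [3,3] rearrangement of an O-allylic thiono compound to the S-allylic thiolo compound, drawn as one step.

Let us walk round the ring. C1 carries a sulfur-bound methyl group, is double-bonded to S5 and single-bonded to O7. O7 is bonded to the methylene carbon C4, C4 is bonded to C2, and C2 is joined to C3 by a double bond. C3 bears the isopropoxy group. Across the ring, S5-C3 forms and O7-C4 breaks. In the same step, C1-O7 rises to a double bond, S5-C1 drops to a single bond, C4-C2 rises to a double bond and C2-C3 drops to a single bond. In the product, C3 is bonded to S5, to the isopropoxy group and to a vinyl group made of C2 and C4, and C1 is a carbonyl carbon between two sulfur atoms. At the saddle point, the six atoms lie roughly as in the boat form of cyclohexane, not as in its chair form.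

How high is the climb to that saddle point? From which energy do we count it? And how far does the number move when we hold the structures and change the level?

To fix our terms, the level is ωB97M-V/def2-TZVP//B3LYP-D3(BJ)/def2-SVP in the gas phase, the energies are given in electronic energy and a barrier is counted from the reactant at its lowest located minimum, unless something else is named. For our boat saddle point, the calculation arrives at a barrier of 21.3 kcal/mol in electronic energy above the reactant at its lowest located minimum at ωB97M-V/def2-TZVP//B3LYP-D3(BJ)/def2-SVP in the gas phase. We have one molecule here, and its path has a minimum of its own at the reactant end. That minimum is a starting point in its own right. We write down a barrier of 21.3 kcal/mol in electronic energy above the minimum at the reactant end of the path at ωB97M-V/def2-TZVP//B3LYP-D3(BJ)/def2-SVP in the gas phase.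

Now we hold the geometries and vary the level. One set of structures, the saddle point and the minima on both sides as optimised at B3LYP-D3(BJ)/def2-SVP, gives a barrier in electronic energy above the reactant at its lowest located minimum in the gas phase of 16.2 kcal/mol at B3LYP-D3(BJ)/def2-SVP, 14.5 kcal/mol at B3LYP-D3(BJ)/def2-TZVP, 23.5 kcal/mol at M06-2X/def2-TZVP, 18.9 kcal/mol at PBE0-D3(BJ)/def2-TZVP and 21.3 kcal/mol at ωB97M-V/def2-TZVP. We take each one against the level of the geometry. For the first of these, set against B3LYP-D3(BJ)/def2-SVP, B3LYP-D3(BJ)/def2-TZVP//B3LYP-D3(BJ)/def2-SVP lowers the barrier, counted from the reactant at its lowest located minimum, by 1.7 kcal/mol; both barriers are in electronic energy in the gas phase. For the second, set against B3LYP-D3(BJ)/def2-SVP, M06-2X/def2-TZVP//B3LYP-D3(BJ)/def2-SVP raises the barrier, counted from the reactant at its lowest located minimum, by 7.3 kcal/mol; both barriers are in electronic energy in the gas phase. For the third, set against B3LYP-D3(BJ)/def2-SVP, PBE0-D3(BJ)/def2-TZVP//B3LYP-D3(BJ)/def2-SVP raises the barrier, counted from the reactant at its lowest located minimum, by 2.7 kcal/mol; both barriers are in electronic energy in the gas phase.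

Where does the step lead? The path ends with a reaction energy that comes to -4.8 kcal/mol in electronic energy between the minima at the two ends of the path at B3LYP-D3(BJ)/def2-SVP in the gas phase. The calculation gives a reaction energy that comes to -5.7 kcal/mol in electronic energy between the minima at the two ends of the path at ωB97M-V/def2-TZVP//B3LYP-D3(BJ)/def2-SVP in the gas phase.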